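`C[N:7]1[C:6](=[O:8])[C:5](=O)[C:1](Cl)=[C:3]1c1cccc(F)c1>>C/[N:7]=[C:3](\c1cccc(F)c1)[C:1](Cl)=[C:5]=O.[C-:6]#[O+:8]`

`C[N:7]1[C:6](=[O:8])[C:5](=O)[C:1](Cl)=[C:3]1c1c(F)c(F)c(F)c(F)c1F>>C/[N:7]=[C:3](\c1c(F)c(F)c(F)c(F)c1F)[C:1](Cl)=[C:5]=O.[C-:6]#[O+:8]`

The two reactions drawn here belong to one class: read from left to right, each is a loss of carbon monoxide from a pyrrole-2,3-dione to an imidoylketene.

The single change between the two structures is the aryl group on C3: the 3-fluorophenyl member has a phenyl ring with one fluorine, meta to the point of attachment, and the pentafluorophenyl member has a phenyl ring with fluorine on all five free positions. Nothing else in the drawings differs. Each reactant is a five-membered ring of one nitrogen and four carbons. Going round it: N7 bears a methyl group, C6 is a carbonyl carbon with O8 on it, C5 is a second carbonyl carbon, C1 bears the chlorine, and C3 bears the aryl group and closes the ring back to N7. The ring's double bond is C1-C3.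

Two bonds break, the same two in both members: N7-C6 and C6-C5. No bond forms between atoms that were unbonded. N7-C3 rises to a double bond, C5-C1 rises to a double bond, C6-O8 rises to a triple bond, and C1-C3 drops to a single bond. The aryl group stays on C3. No bond to C3 is made or broken, and C3 is the direct neighbour of N7, one end of the breaking N7-C6 bond, so the changed group sits next to a reacting atom. The products are an open-chain imidoylketene and carbon monoxide. In the imidoylketene, N7 keeps its methyl group, C1 keeps its chlorine and C5 keeps its oxygen. The carbon monoxide is made of C6 and O8.

Both media use one set of geometries, optimised in the gas phase; for either member a barrier is the height above the reactant at its lowest located minimum; the barriers are given in electronic energy, all of them at B3LYP-D3(BJ)/def2-SVP; two barriers that lie 1.0 kcal/mol or less apart count as too close to call.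

In the gas phase, the 3-fluorophenyl member has a barrier of 50.4 kcal/mol and the pentafluorophenyl member one of 48.2 kcal/mol: the two lie 2.2 kcal/mol apart, and the pentafluorophenyl member has the lower barrier.

In a conductor-like polarizable continuum model of toluene the barrier is 53.3 kcal/mol for the 3-fluorophenyl member and 50.9 kcal/mol for the pentafluorophenyl member; between the two lies a gap of 2.4 kcal/mol, the pentafluorophenyl member being the lower.

The barriers move by +2.9 kcal/mol for the 3-fluorophenyl member and by +2.7 kcal/mol for the pentafluorophenyl member between the gas phase and the conductor-like model of toluene: the gap (the pentafluorophenyl member's barrier less the 3-fluorophenyl member's) goes from -2.2 kcal/mol to -2.4 kcal/mol and so moves by 0.2 kcal/mol.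

Among 202 counted pairs that 139 reactions of the class form, the median size of a barrier's move is 2.7 kcal/mol, that of a gap's move 0.4 kcal/mol; 0.9 kcal/mol or less is the move of eight gaps in ten; 139 of the pairs have a gap that is called in the gas phase: in the conductor-like model of toluene the order is kept in 134 of these, turned round in none and too close to call in 5; this pair is among those counted.

For a further pair of this class, the estimate of the gap in the conductor-like model of toluene is the gap in the gas phase, to within 0.9 kcal/mol in eight cases of ten; the barriers themselves move at least twice as far: 2.7 kcal/mol in the median against 0.4 kcal/mol; none of these numbers says how accurate the continuum model is.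

The gap of this pair moves by 0.2 kcal/mol, which lies within the 0.9 kcal/mol that covers eight cases of ten; the order of the two holds, with the pentafluorophenyl member the lower in the gas phase as in the conductor-like model of toluene.

How often such an estimate holds was counted on some computed cases of the class; for further cases it may hold less often.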